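The bonds to account for in `O=[C:1]1[CH:7]=[C:4](C(F)(F)F)[C@@H:3]1Cl>>O=[C:1]=[CH:7]/[C:4](C(F)(F)F)=[CH:3]/Cl` are four: C1-C3 has to break, while C1-C7, C4-C3 and C7-C4 each change their order, and no bond forms between atoms that were unconnected in the reactant. As drawn, from left to right, this step is an electrocyclic ring opening of a cyclobutenone to a vinylketene.

The reactant is a four-membered ring of carbon atoms, with C1, C7, C4 and C3 in that order around it. C1 is the carbonyl carbon: it carries the exocyclic oxygen and has C7 and C3 as its ring neighbours. C7 bears one hydrogen and is joined by the ring's double bond to C4, which bears the trifluoromethyl group. C3 is the saturated ring carbon; it bears one hydrogen and the chlorine, and it is the one stereocentre of the molecule, its configuration fixed in the drawing. The two substituents thus stand on adjacent ring carbons, and C1 and C7 carry neither of them.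

Breaking C1-C3 opens the ring to a chain. C1-C7 rises to a double bond, so that C1 now bears its oxygen and C7 through two cumulated double bonds, the ketene unit of the vinylketene. C7-C4 drops to a single bond, which links that unit to the new alkene. C4-C3 rises to a double bond, and the stereocentre at C3 is gone: C3 is now an alkene carbon bearing hydrogen and chlorine. Across this double bond, the chlorine and C7 stand trans as drawn.

Both barriers are electronic energies in the gas phase, counted from the reactant at its lowest located minimum, on geometries from B3LYP-D3(BJ)/def2-SVP. 24.8 kcal/mol at M06-2X/def2-TZVP, 25.8 kcal/mol at ωB97M-V/def2-TZVP: this step's barrier moves by +1.0 kcal/mol between the two. In its class, 578 steps computed alike, the same change comes to +0.8 kcal/mol in the median and to between +0.4 kcal/mol and +1.2 kcal/mol in eight of ten: this step lies inside that span. Add the class's median to a barrier at M06-2X/def2-TZVP: in eight of ten or more of these steps the sum lay within 0.4 kcal/mol of the barrier at ωB97M-V/def2-TZVP; on a next step of the class allow for as much. Held against this step: the sum, 25.6 kcal/mol, lies 0.2 kcal/mol from the barrier at ωB97M-V/def2-TZVP, 25.8 kcal/mol: inside the allowance.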